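`CC[C@H]1[C@H](C=O)[C@@H:4]2[CH:8]=[N:6][C@@:7]1(C)[N:2]=[N:9]2>>CC[C@H]1[C@H](C=O)[CH:4]=[CH:8][N:6]=[C:7]1C.[N:9]#[N:2]`

`CO[C@@H]1[C@@H](C=O)[C@H:4]2[CH:8]=[N:6][C@:7]1(C)[N:2]=[N:9]2>>CO[C@@H]1[C@@H](C=O)[CH:4]=[CH:8][N:6]=[C:7]1C.[N:9]#[N:2]`

The pair shown is made of two reactions of a single class: each time, from left to right as drawn, a retro-Diels-Alder loss of dinitrogen from the bridged adduct of an azine and an alkene or allene.

The ethyl member and the methoxy member start from the same bridged skeleton, and both end with dinitrogen. On the left-hand side of each stands one molecule whose bridgehead atoms C4 and C7 are joined by three bridges: N9 and N2 linked by a double bond, C8 and N6 linked by a double bond, and two saturated ring carbons, one of them carrying a formyl group. The right-hand side of each holds two separate molecules: dinitrogen and a six-membered ring that carries the formyl group. Two bonds are gone on the right: C7-N2 and N9-C4 break. N2-N9 rises to a triple bond, and those two atoms are the dinitrogen. In the ring, C4-C8 rises to a double bond, C7-N6 rises to a double bond, and C8-N6 drops to a single bond. One group is changed between the members: an ethyl group in the ethyl member, a methoxy group in the methoxy member. On the left-hand side it is on the saturated ring carbon bonded to C7, next to an atom whose bonds change. On the right-hand side it is on that same carbon, which is bonded to C7 in the ring.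

Lower means more negative or less positive, and a lower member is named only where the two differ by more than 1.0 kcal/mol; both reaction energies are defined alike: the difference between the separate, relaxed molecules of the two sides, with the left-hand side subtracted; what is compared throughout is the electronic reaction energy in the gas phase; reactants and products keep the structures optimised at B3LYP-D3(BJ)/def2-SVP, at whichever level their energy is computed.

At B3LYP-D3(BJ)/def2-SVP the reaction energy of the ethyl member is -32.9 kcal/mol and that of the methoxy member -31.2 kcal/mol: the ethyl member is lower in reaction energy by 1.7 kcal/mol.

Taken at ωB97M-V/def2-TZVP, the reaction energy is -35.5 kcal/mol in the ethyl member's case and -33.6 kcal/mol in the methoxy member's; the ethyl member's reaction energy is the lower of the two, by 1.9 kcal/mol.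

The difference, the methoxy member's reaction energy less the ethyl member's, is what a formal exchange would cost or give: the methoxy member's reaction forwards together with the ethyl member's backwards.

The ethyl member's reaction energy shifts by -2.6 kcal/mol between B3LYP-D3(BJ)/def2-SVP and ωB97M-V/def2-TZVP; the methoxy member's shifts by -2.4 kcal/mol; the difference was +1.7 kcal/mol and becomes +1.9 kcal/mol: a change of 0.2 kcal/mol.

From 385 reactions of this class 416 pairs were formed and counted: the median shift of a reaction energy is 3.1 kcal/mol in size, the median change of a difference 0.2 kcal/mol; eight in ten differences change by 0.5 kcal/mol or less; a lower member can be named at B3LYP-D3(BJ)/def2-SVP in 191 pairs: at ωB97M-V/def2-TZVP the same member is lower in 168, the other in none, and the call is too close in 23; this pair was itself counted for the class.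

Looking ahead to the next pair of this class, take the difference at ωB97M-V/def2-TZVP to be its value at B3LYP-D3(BJ)/def2-SVP: within 0.5 kcal/mol of that value eight times out of ten; the ranking is kept in 168 of 191 ranked pairs; one reaction energy alone shifts by 3.1 kcal/mol in the median, at least double the 0.2 kcal/mol of a difference; the 0.5 kcal/mol reflects how the differences scatter, not how accurate either level is.

The rule, applied to this pair, misses by 0.2 kcal/mol, within the 0.5 kcal/mol allowed; at B3LYP-D3(BJ)/def2-SVP as at ωB97M-V/def2-TZVP, the lower reaction energy belongs to the ethyl member.

How often such an estimate holds was counted on some computed cases of the class; for further cases it may hold less often.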